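`CO[C:7]1=[C:3](C=O)[C@H:6]2CC[C@@H:4]1[C:9]2=[O:5]>>CO[C:7]1=[CH:4]CC[CH:6]=[C:3]1C=O.[C-:9]#[O+:5]`

`CO[C:7]1=[C:3](C(C)=O)[C@@H:6]2CC[C@H:4]1[C:9]2=[O:5]>>CO[C:7]1=[CH:4]CC[CH:6]=[C:3]1C(C)=O.[C-:9]#[O+:5]`

The pair shown is made of two reactions of a single class: from left to right as drawn, a cheletropic loss of carbon monoxide from a cyclic ketone to a diene each time.

The single change between the two structures is the group on C3: a formyl group in the formyl member, an acetyl group in the acetyl member. On the left-hand side of each reaction stands one bicyclic ketone, in which C9, the carbonyl carbon bearing O5, bridges C4 and C6 of a six-membered ring. On the right-hand side stand two molecules: a six-membered ring with two carbon-carbon double bonds, and carbon monoxide, made up of C9 and O5. The bond changes are the same in both members. C6-C9 and C4-C9 break, so C9 is bound to O5 alone on the right-hand side. C9-O5, drawn double on the left-hand side, is drawn triple on the right-hand side. C6-C3 rises to a double bond, C7-C4 rises to a double bond, and C3-C7 drops to a single bond. The changed group sits on C3 on each side, and so on an atom whose bonds change: C3 is one end of both C6-C3 and C3-C7.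

One definition serves both members: right-hand side less left-hand side, taken between the separate, relaxed molecules of the two sides; the four numbers rest on the structures optimised at B3LYP-D3(BJ)/def2-SVP; two reaction energies within 1.0 kcal/mol of each other are too close to call; otherwise the more negative one is named as the lower; the reaction energies compared are electronic ones, for the gas phase.

At M06-2X/def2-TZVP the formyl member shows a reaction energy of 4.8 kcal/mol, the acetyl member one of 7.4 kcal/mol: the formyl member is lower in reaction energy by 2.6 kcal/mol.

The formyl member's reaction energy at ωB97M-V/def2-TZVP amounts to 7.5 kcal/mol, the acetyl member's to 9.7 kcal/mol: a difference of 2.2 kcal/mol, and the formyl member lies lower.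

On paper, the acetyl member's reaction forwards and the formyl member's backwards add up to an exchange, whose energy is the acetyl member's reaction energy less the formyl member's.

From M06-2X/def2-TZVP to ωB97M-V/def2-TZVP, +2.7 kcal/mol is the shift of the formyl member's reaction energy and +2.3 kcal/mol that of the acetyl member's; the difference reads +2.6 kcal/mol at M06-2X/def2-TZVP and +2.2 kcal/mol at ωB97M-V/def2-TZVP and so changes by 0.4 kcal/mol.

From 264 reactions of this class 320 pairs were formed and counted: a reaction energy shifts by 1.8 kcal/mol in the median, a difference by 0.3 kcal/mol (sizes only); eight in ten differences change by 0.5 kcal/mol at most; for the 173 pairs that can be ranked at M06-2X/def2-TZVP, the ranking at ωB97M-V/def2-TZVP is the same in 154, reversed in none and too close to call in 19; this pair is part of that count.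

For a pair of the class that was not counted, take the difference at ωB97M-V/def2-TZVP to be its value at M06-2X/def2-TZVP: within 0.5 kcal/mol of that value eight times out of ten; the lower member stays the lower in 154 of 173 pairs that can be ranked; for a single reaction energy the median shift is 1.8 kcal/mol, two times the difference's 0.3 kcal/mol or more; the counts compare one setting with the other and give no verdict on either level.

Carried over unchanged, this pair's difference would be off by 0.4 kcal/mol, within the 0.5 kcal/mol allowed; and the formyl member keeps the lower reaction energy from M06-2X/def2-TZVP to ωB97M-V/def2-TZVP.

How often such an estimate holds was counted on some computed cases of the class; for further cases it may hold less often.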